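Start with what the drawing shows you: `CC[C:3](=[O:2])/[CH:7]=[C:8](/C)[O:1][C:4](=O)OC>>CC/[C:3]([O:2][C:4](=O)OC)=[CH:7]/[C:8](C)=[O:1]`. On the left, C3 carries an ethyl group and the ketone oxygen O2. C8 carries a methyl group and the oxygen O1, and O1 holds the methoxycarbonyl group through its carbon C4. C7 stands between C3 and C8 and bears one hydrogen. On the right, C4 sits on O2, and O1 is the ketone oxygen on C8.

What must change? The O2-C4 bond forms and the O1-C4 bond breaks. In the drawing, C3-C7 rises to a double bond and C7-C8 drops to a single bond, while O2-C3 drops to a single bond and C8-O1 rises to a double bond.

As drawn, from left to right, this step is a 1,5-shift of an acyl group between the two oxygens of an enol ester of a 1,3-dicarbonyl compound.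

What could you foresee from the structures alone? The forecaster reasoned that the two sides would be almost mirror images. It expected the larger alkyl group on the product's enol carbon to add a little stabilization. The forecaster reasoned that the ketone would lose a little in swapping ethyl for methyl, and that the two effects would nearly cancel. The forecaster concluded that the step should be marginally downhill.

The forecaster expected the barrier to come from the cost of a tetrahedral arrangement at C4 with two oxygens partly bonded. It reasoned that the methoxy group would deactivate C4 toward attack. It thought the ketone oxygen O2 would be only weakly nucleophilic with no catalyst to help.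

So how high is the climb? Energies are given in electronic energy at ωB97M-V/def2-TZVP//B3LYP-D3(BJ)/def2-SVP in the gas phase, unless something else is named, and a barrier is counted from the reactant at its lowest located minimum. The calculation finds a barrier of 19.4 kcal/mol in electronic energy above the reactant at its lowest located minimum at ωB97M-V/def2-TZVP//B3LYP-D3(BJ)/def2-SVP in the gas phase. The blind forecast of 32.0 kcal/mol for the barrier in electronic energy above the reactant at its lowest located minimum at ωB97M-V/def2-TZVP//B3LYP-D3(BJ)/def2-SVP in the gas phase was 12.6 kcal/mol too high.

Now change the kind of energy. Take the zero-point energy first, and you arrive at a barrier of 18.6 kcal/mol in electronic energy with zero-point energy above the reactant at its lowest located minimum at ωB97M-V/def2-TZVP//B3LYP-D3(BJ)/def2-SVP in the gas phase.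

The enthalpy of activation is the enthalpy of the saddle point minus that of the reactant, with zero-point and thermal vibrational terms included on both sides.

For this step, the calculation places it as a barrier of 18.2 kcal/mol in enthalpy above the reactant at its lowest located minimum at ωB97M-V/def2-TZVP//B3LYP-D3(BJ)/def2-SVP in the gas phase. And free energy? The harmonic treatment yields a barrier of 19.2 kcal/mol in free energy (harmonic, 1 atm) above the reactant at its lowest located minimum at ωB97M-V/def2-TZVP//B3LYP-D3(BJ)/def2-SVP in the gas phase. Treating the low modes differently brings a barrier of 19.1 kcal/mol in free energy (low modes after Grimme, 1 atm) above the reactant at its lowest located minimum at ωB97M-V/def2-TZVP//B3LYP-D3(BJ)/def2-SVP in the gas phase. What does the standard state do? Here you find a barrier of 19.2 kcal/mol in free energy (harmonic, 1 M) above the reactant at its lowest located minimum at ωB97M-V/def2-TZVP//B3LYP-D3(BJ)/def2-SVP in the gas phase. With the low modes treated after Grimme, you have a barrier of 19.1 kcal/mol in free energy (low modes after Grimme, 1 M) above the reactant at its lowest located minimum at ωB97M-V/def2-TZVP//B3LYP-D3(BJ)/def2-SVP in the gas phase.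

Next, keep the structures and change the method. Keeping the structures of the saddle point and of the minima on both sides as B3LYP-D3(BJ)/def2-SVP gave them, the barrier in electronic energy above the reactant at its lowest located minimum in the gas phase is 17.1 kcal/mol at B3LYP-D3(BJ)/def2-SVP, 17.1 kcal/mol at PBE0-D3(BJ)/def2-TZVP, 19.7 kcal/mol at ωB97X-D/def2-SVP, 20.1 kcal/mol at ωB97X-D/def2-TZVP and 19.4 kcal/mol at ωB97M-V/def2-TZVP. What are the shifts against the geometry's own method? To begin, in electronic energy in the gas phase, the change from B3LYP-D3(BJ)/def2-SVP to PBE0-D3(BJ)/def2-TZVP//B3LYP-D3(BJ)/def2-SVP moves the barrier, counted from the reactant at its lowest located minimum, by 0.0 kcal/mol, which counts as about the same. Next, in electronic energy in the gas phase, the change from B3LYP-D3(BJ)/def2-SVP to ωB97X-D/def2-SVP//B3LYP-D3(BJ)/def2-SVP raises the barrier, counted from the reactant at its lowest located minimum, by 2.5 kcal/mol. Lastly, in electronic energy in the gas phase, the change from B3LYP-D3(BJ)/def2-SVP to ωB97X-D/def2-TZVP//B3LYP-D3(BJ)/def2-SVP raises the barrier, counted from the reactant at its lowest located minimum, by 3.0 kcal/mol.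

Where does the step lead? The path closes with a reaction energy of 0.4 kcal/mol in electronic energy between the minima at the two ends of the path at ωB97M-V/def2-TZVP//B3LYP-D3(BJ)/def2-SVP in the gas phase. Next comes a reaction energy of 0.5 kcal/mol in electronic energy between the minima at the two ends of the path at B3LYP-D3(BJ)/def2-SVP in the gas phase. Then there is a reaction energy of 0.4 kcal/mol in electronic energy between the separate, relaxed molecules of the two sides at ωB97M-V/def2-TZVP//B3LYP-D3(BJ)/def2-SVP in the gas phase. The blind forecast of -0.5 kcal/mol for the reaction energy in electronic energy between the separate, relaxed molecules of the two sides at ωB97M-V/def2-TZVP//B3LYP-D3(BJ)/def2-SVP in the gas phase was 0.9 kcal/mol too low, which counts as a hit.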